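The forecaster pictured a ring as soon as it saw the chain running from the methyl hydrogen to the far end of the allene. The starting material is `COC=C=CN`, with labels `N[CH:6]=[C:7]=[CH:3][O:8][CH3:2]`. Reading along it, H2 sits on C2, C2 is bonded to O8, O8 to C3, C3 to C7 and C7 to C6, and C6 carries the amino group. The products are `[CH2:2]=[O:8]` and `[CH:3]#[C:7][CH2:6]N`. To get there, C2-H2 breaks, C6-H2 forms and C3-O8 breaks. On paper C2-O8 rises to a double bond, C3-C7 rises to a triple bond, and C6-C7 drops to a single bond.

The forecaster reasoned that the hydrogen would travel as a neutral atom around this ring, so that the substituents should count for little in polar terms. It thought the lone pair of the amino group would make C6 a somewhat readier landing place for the hydrogen (probably a mistake, since that lone pair activates C7 rather than C6), which should take a little off the barrier. Against that, the forecaster argued that giving up a strong bond between carbon and oxygen while moving a hydrogen in the same motion should be costly. From these two thoughts the forecaster inferred its value for the barrier.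

For the geometry, the forecaster assumed that a hydrogen handed over inside such a ring would leave its old bond stretched in the usual proportion for transfers of this kind. The ether bond was expected to be clearly elongated as well. The forecaster judged that both changes would be in balanced progress, so the transition state should lie roughly midway between the two ends.

Now to the optimised saddle point, where the reacting atoms form a ring of six atoms. The methyl bond starts with C2-H2 measuring 1.10 Å at the reactant end of the path, and the saddle point has C2-H2 measuring 1.38 Å at the transition state. On this distance, the forecast of 1.32 Å for C2-H2 was 0.06 Å too short, which counts as a hit. The hydrogen's new partner can be set beside it: C2-H2 at the transition state, 1.38 Å, is longer than C6-H2, 1.34 Å. The ether bond comes next. The starting structure has C3-O8 measuring 1.36 Å at the reactant end of the path, and at the top of the path the calculation finds C3-O8 measuring 1.94 Å at the transition state. The forecast of 1.90 Å for C3-O8 was 0.04 Å too short, which counts as a hit.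

Lengths tell only part of how far a bond has come, and bond orders add to them. A word on definitions: the bond orders are of Wiberg's kind, in the IAO basis and the charges are IAO charges, at B3LYP-D3(BJ)/def2-SVP. For the hydrogen transfer, C2-H2 has made 54% of its change in bond order at the transition state, and C6-H2 has made 51% of its change in bond order. For the ether bond, C3-O8 has made 65% of its change in bond order. Over the set, the three forming and breaking bonds have made 57% of their change in bond order on average. As to the course of the path, along the path the bonds change in one stage. Concerning where the saddle point lies, the blind forecast that the transition state would be central holds: the transition state is central.

The migrating hydrogen itself is worth a glance. The calculation shows H2 with a charge of 0.12 e at the reactant end of the path and H2 with a charge of 0.12 e at the transition state.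

What remains is the height of the climb. For the energies, barriers are counted from the minimum at the reactant end of the path; unless something else is named they are given in electronic energy, in the gas phase, at ωB97M-V/def2-TZVP//B3LYP-D3(BJ)/def2-SVP. Between the two ends the computation yields a reaction energy in electronic energy between the minima at the two ends of the path at ωB97M-V/def2-TZVP//B3LYP-D3(BJ)/def2-SVP in the gas phase that comes to 17.5 kcal/mol. One other functional on the same geometries returns a barrier of 60.3 kcal/mol in electronic energy above the minimum at the reactant end of the path at M06-2X/def2-TZVP//B3LYP-D3(BJ)/def2-SVP in the gas phase. The reference treatment arrives at a barrier of 58.5 kcal/mol in electronic energy above the minimum at the reactant end of the path at ωB97M-V/def2-TZVP//B3LYP-D3(BJ)/def2-SVP in the gas phase. Against this value, the blind forecast of 41.0 kcal/mol for the barrier in electronic energy above the minimum at the reactant end of the path at ωB97M-V/def2-TZVP//B3LYP-D3(BJ)/def2-SVP in the gas phase was 17.5 kcal/mol too low.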